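`C[C:8]1=[C:10](C=O)[C:6](=[O:4])[C:9](=[O:5])[N:2]1C`

Methyl groups sit on N2 and on C8, a formyl group sits on C10, and C6 and C9 carry the carbonyl oxygens O4 and O5, in the reaction as drawn: `C[C:8]1=[C:10](C=O)[C:6](=[O:4])[C:9](=[O:5])[N:2]1C>>C/[C:8]([C:10](C=O)=[C:6]=[O:4])=[N:2]\C.[C-:9]#[O+:5]`. As drawn, from left to right, this step is a loss of carbon monoxide from a pyrrole-2,3-dione to an imidoylketene.

The reactant is a five-membered ring of one nitrogen and four carbons, closed through N2, C8, C10, C6 and C9 in that order. C8 and C10 are joined by the one carbon-carbon double bond of the ring, with the methyl group at one end and the formyl group at the other. The two carbonyl carbons C6 and C9 stand next to each other. C9 is also bonded to N2, which makes an amide link in the ring, while C6 is a ketone carbon between C10 and C9. N2 has three single bonds: to C8, to C9 and to its methyl group. The formyl group on C10 is drawn the same on both sides.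

Two bonds break, N2-C9 and C9-C6, and both belong to C9, which leaves the ring with O5 as carbon monoxide. C9-O5 rises to a triple bond in that small molecule, where C9 bears a formal negative charge and O5 a formal positive one. The other product is an open chain: N2-C8 rises to a double bond, C10-C8 drops to a single bond and C6-C10 rises to a double bond. This leaves N2 as an imine nitrogen and C6 as the ketene carbon, bonded only to C10 and O4. C6-O4 is drawn as a double bond on both sides.

Gas phase, electronic energies, barriers from the reactant at its lowest located minimum; the geometries come from B3LYP-D3(BJ)/def2-SVP. At M06-2X/def2-TZVP this step's barrier is 43.2 kcal/mol, at ωB97M-V/def2-TZVP 43.6 kcal/mol: a move by +0.4 kcal/mol. Eight of ten of the 176 steps of its class computed alike show a move between -0.3 kcal/mol and +0.5 kcal/mol, with a median of +0.1 kcal/mol: this step lies inside that span. Between M06-2X/def2-TZVP and ωB97M-V/def2-TZVP the class's median move is small, +0.1 kcal/mol: on a next step of this class computed alike it is the allowance that counts: 0.4 kcal/mol around the barrier at M06-2X/def2-TZVP with the median added, as in eight of ten or more of these steps. This step's own sum, 43.3 kcal/mol, misses its barrier at ωB97M-V/def2-TZVP by 0.3 kcal/mol: within the allowance; with nothing added the two barriers lie 0.4 kcal/mol apart; this step is one of the 176 steps counted.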